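`Clc1ccccc1-[c:6]1[n:2][n:4][cH:3][n:7][n:10]1.CO[C:11]#[CH:5]>>CO[C:11]1=[CH:5][C@:6]2(c3ccccc3Cl)[N:2]=[N:4][C@H:3]1[N:7]=[N:10]2`

`Br[c:6]1[n:2][n:4][cH:3][n:7][n:10]1.CO[C:11]#[CH:5]>>CO[C:11]1=[CH:5][C@:6]2(Br)[N:2]=[N:4][C@H:3]1[N:7]=[N:10]2`

The two reactions drawn here belong to one class: read from left to right, each is a Diels-Alder reaction of an azine with an alkyne.

The 2-chlorophenyl member and the bromo member share one alkyne, which carries a methoxy group on C11 and a hydrogen on C5. They also share one ring skeleton: six atoms, running C6, N2, N4, C3, N7, N10, of which two are carbon and four are nitrogen. C3 bears a hydrogen in both members.

In each reaction, two bonds form, C6-C5 and C3-C11, and no bond breaks as drawn. The alkyne thus bridges the two ring carbons across the ring, with its hydrogen-bearing carbon on C6 and its methoxy-bearing carbon on C3. C5-C11 is drawn triple in the alkyne and double in the product. Within the ring, C6-N2, C6-N10, N4-C3 and N7-C3 each drop to a single bond, while N2-N4 and N10-N7 each rise to a double bond.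

The one group that is changed stands on C6, an atom that gains a bond. The bromo member has a bromine attached directly to C6. The 2-chlorophenyl member has a benzene ring attached there through one of its carbons, with chlorine on the neighbouring carbon of that ring.

Each product is a bridged bicycle with C3 and C6 as its bridgeheads, linked by three two-atom bridges: N2-N4, N10-N7 and C5-C11.

The energies in both media rest on the geometries optimised in the gas phase; electronic energy and the level B3LYP-D3(BJ)/def2-SVP apply to every barrier here; a gap is called only where it is larger than 1.0 kcal/mol; either member's barrier starts from the separated molecules.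

The 2-chlorophenyl member comes to a barrier of 10.8 kcal/mol in the gas phase, the bromo member to one of 12.3 kcal/mol: the 2-chlorophenyl member has the lower barrier, by 1.5 kcal/mol.

In a conductor-like polarizable continuum model of acetonitrile, the 2-chlorophenyl member has a barrier of 12.0 kcal/mol and the bromo member one of 13.8 kcal/mol; the gap is 1.8 kcal/mol, and the lower barrier is the 2-chlorophenyl member's.

Going from the gas phase to the conductor-like model of acetonitrile, the barrier of the 2-chlorophenyl member moves by +1.2 kcal/mol, that of the bromo member by +1.5 kcal/mol; the gap, the bromo member's barrier less the 2-chlorophenyl member's, goes from +1.5 kcal/mol to +1.8 kcal/mol: a move of 0.3 kcal/mol.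

Taking the counted pairs of the class together, 100 pairs of 84 reactions, a single barrier moves by a median of 0.3 kcal/mol, the gap of a pair by a median of 0.4 kcal/mol, signs left aside; eight of ten gaps stay within 0.9 kcal/mol; the order that is called in the gas phase, in 46 pairs, stands in the conductor-like model of acetonitrile in 33, is turned round in 1 and is too close to call in 12; this pair is one of those counted.

For a further pair of this class, the gap in the gas phase stands for the gap in the conductor-like model of acetonitrile, give or take 0.9 kcal/mol in eight cases of ten; a barrier by itself moves by 0.3 kcal/mol in the median, no further than a gap (0.4 kcal/mol); the 0.9 kcal/mol comes from the spread of the gaps' moves and says nothing of the error of the continuum model.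

For this pair the gap's move is 0.3 kcal/mol: within the 0.9 kcal/mol that covers eight cases of ten; the pair's order holds: the 2-chlorophenyl member has the lower barrier in the gas phase and in the conductor-like model of acetonitrile.

How often such an estimate holds was counted on some computed cases of the class; for further cases it may hold less often.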